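`c12c([c:1]c(OC[CH:7]=[CH2:4])c(cc1C)=O)O[C@]1(OC[C@@H](C)[C@H]1O)[C@@H](C2)C`

The bond you have to make is C7-C1, and no bond has to break outright, as the drawn reaction shows: `c12c([c:1]c(OC[CH:7]=[CH2:4])c(cc1C)=O)O[C@]1(OC[C@@H](C)[C@H]1O)[C@@H](C2)C>>O1C[C@@H:7]([CH2:4])[c:1]2c3O[C@@]4([C@H](C)Cc3c(cc(c21)=O)C)OC[C@H]([C@H]4O)C`. C4-C7 turns into a single bond.

What sits around these atoms? C1 bears no hydrogen and holds the unpaired electron in the reactant. It belongs to a seven-membered ring that also carries a carbonyl group. Both ring neighbours of C1 carry an oxygen: one is the oxygen of the allyl group, the other is the oxygen of the fused ring. C7 is the inner alkene carbon, with one hydrogen and the methylene group that links it to that oxygen. C4 is the terminal methylene carbon. In the product, C7 is bonded to C1 and C4 holds the unpaired electron, so the radical centre has moved to C4. As drawn, the step is a closure of a five-membered ring by an aryl radical onto an allyl group.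

Now, how far apart are C7 and C1 in the transition structure, and how much has C4-C7 stretched there? The optimised structure shows a C7-C1 separation of 2.34 Å in the transition state, beside C4-C7 of length 1.34 Å at the transition state. For the double bond, compare C4-C7 at 1.32 Å at the path's reactant end. The new ring shows C7-C1 measuring 1.52 Å in the path's last minimum, beside C4-C7 at 1.49 Å at the end of the path.

What about the energies? For these, the measure is gas-phase electronic energy, from the minimum on the reactant side. The structures and energies stem from OrbMol v2, which is a neural network potential. So how high is the climb? The calculation finds a 1.7 kcal/mol barrier. And where does the step finish? The balance of the step is a -31.0 kcal/mol reaction energy, from one end of the path to the other. The barrier comes from one starting conformer. The potential imitates ωB97M-V with def2-TZVPD.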